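Notes to self on this step: `C/[N:9]=[CH:8]/[O:1][c:7]1ncc(C2CCC2)cn1>>C[N:9]([CH:8]=[O:1])[c:7]1ncc(C2CCC2)cn1`.

The first thing the forecaster pictured on seeing these structures was N9 attacking the ring carbon C7 while C7-O1 would break. Read off the drawing: C7-N9 forms and C7-O1 breaks, C8 stays bonded to both O1 and N9, and N9 carries its methyl group on both sides of the arrow. The ring is a pyrimidine with two ring nitrogens flanking C7, and a cyclobutyl group sits at the ring position opposite C7.

The forecaster reasoned that the shared carbon C8 would force a cyclic arrangement of O1, C8, N9 and C7 with small angles at the transition state. The forecaster reasoned that the two ring nitrogens would accept negative charge at the ipso position, and it expected this to ease the barrier. Against that, the forecaster argued that the cyclic arrangement would keep the barrier up, and it reasoned that a partly broken C7-O1 paid for by a partly formed C7-N9 would do the same. It guessed the barrier from that balance. The forecaster reasoned that the amide carbonyl of the product would give a strong driving force, which should pull the saddle point toward the reactant side. It argued that the small ring and the bonding needed to N9 would offset that pull, and it concluded that the transition state would be central. It expected C7-N9 to be somewhat longer than C7-O1 there, with both stretched beyond normal single bonds.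

As drawn, from left to right, this step is a Chapman rearrangement.

Three questions for the calculation, then: how long are the two bonds at the saddle point, how far have the bonds come, and how high is the barrier?

Begin with the bond that has to go, where the calculation has C7-O1 at 1.37 Å at the reactant end of the path. The optimised saddle point shows C7-O1 at 1.66 Å at the transition state, and for that length, the forecast of 1.85 Å for C7-O1 is 0.19 Å longer than the calculated value.

Now the new bond, which the same structure gives as C7-N9 at 1.79 Å. The forecast of 1.95 Å for C7-N9 is 0.16 Å longer than the calculated value. The finished bond stands as C7-N9 at 1.40 Å at the product end of the path.

On to the electrons. By bond order is meant the Wiberg bond order in the IAO basis, by charge the IAO charge, at B3LYP-D3(BJ)/def2-SVP. At the saddle point the two bonds at C7 come out with a C7-N9 bond order of 0.51 at the transition state and a C7-O1 bond order of 0.58. Between the drawn reactant and the drawn product, O1-C8 gains double-bond character and C8-N9 drops to a single bond. The computed structure has an O1-C8 bond order of 1.29 at the transition state and a C8-N9 bond order of 1.60. For the two atoms that trade places on C7, the charges are N9 with a charge of -0.31 e at the reactant end of the path and N9 with a charge of -0.20 e at the transition state, then O1 with a charge of -0.31 e at the reactant end of the path and O1 with a charge of -0.37 e at the transition state.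

How far have the bonds come? C7-N9 stands at 47% of its change in bond order, and C7-O1 stands at 40% of its change in bond order. The two forming and breaking bonds have made 44% of their change in bond order on average, with a synchronicity of 0.92 at the transition state. The blind forecast that the transition state would be central holds: the saddle point is central.

Energies last. Here the level is ωB97M-V/def2-TZVP//B3LYP-D3(BJ)/def2-SVP in the gas phase, energies are told in electronic energy with zero-point energy and a barrier is measured from the reactant at its lowest located minimum, save where something else is named. The two ends of the step are set against each other in a reaction energy that comes to -23.1 kcal/mol between the reactant and the product, each at its lowest located minimum, in electronic energy with zero-point energy at ωB97M-V/def2-TZVP//B3LYP-D3(BJ)/def2-SVP in the gas phase. The climb itself comes out in the calculation as a barrier that comes to 35.2 kcal/mol above the reactant at its lowest located minimum, in electronic energy with zero-point energy at ωB97M-V/def2-TZVP//B3LYP-D3(BJ)/def2-SVP in the gas phase. The blind forecast of 32.0 kcal/mol for the barrier in electronic energy with zero-point energy above the reactant at its lowest located minimum at ωB97M-V/def2-TZVP//B3LYP-D3(BJ)/def2-SVP in the gas phase lies 3.2 kcal/mol under the calculated value.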